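Student: If the acetoxymethyl group on the aldehyde carbon is replaced by a difluoromethyl group, what happens to the step that closes the ring with the bromodiene?

Tutor: Let us begin with the drawing. The difluoromethyl reaction is `Br[C:7]([CH:5]=[CH2:6])=[CH2:2].FC(F)[CH:9]=[O:3]>>FC(F)[C@@H:9]1[CH2:6][CH:5]=[C:7](Br)[CH2:2][O:3]1`. The diene `[CH2:6]=[CH:5][C:7](=[CH2:2])Br` carries bromine on C7, and it stays the same in both reactions. The aldehyde partner is `O=CC(F)F` in the difluoromethyl member and `CC(=O)OCC=O` in the acetoxymethyl member.

Now find the reacting atoms. Two bonds form, C6-C9 and C2-O3, and the product holds a ring of six atoms. C5-C7 rises to a double bond, while C6-C5, C7-C2 and C9-O3 each drop to a single bond. The group that we vary stands on C9, an atom that gains a bond. O3, the atom that gains the other new bond, is attached to C9, one position away from the group. Everything else in the two reactions is identical.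

That gives us three questions. How high is each barrier? What do the two transition states look like at C6-C9? And what happens at C2-O3, one position further from the group?

Take the energies to begin with: the level is ωB97M-V/def2-TZVP//B3LYP-D3(BJ)/def2-SVP in the gas phase, the energies are given in electronic energy and a barrier is counted from the separated molecules, unless something else is named. For this pair, going from the acetoxymethyl member to the difluoromethyl member lowers the barrier in electronic energy above the separated molecules at ωB97M-V/def2-TZVP//B3LYP-D3(BJ)/def2-SVP in the gas phase by 3.9 kcal/mol, from 24.7 kcal/mol to 20.8 kcal/mol.

Next, the transition states. The acetoxymethyl transition state is endo, with its reacting atoms in a ring of six atoms. The difluoromethyl transition state is also endo, again with a ring of six atoms.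

The group stands on C9, and the next bond to ask about is C6-C9. The optimised acetoxymethyl structure has 2.04 Å for C6-C9 and 2.02 Å for C2-O3 at the transition state of the acetoxymethyl member. The optimised difluoromethyl structure has 2.03 Å for C6-C9 and 2.08 Å for C2-O3 at the transition state of the difluoromethyl member.

How far has each bond come? For that we need a measure: by bond order is meant the Wiberg bond order in the IAO basis, at B3LYP-D3(BJ)/def2-SVP. Setting the two structures side by side, the two members are about the same in the C6-C9 distance, the share of its change in bond order that C6-C9 has made and the share of its change in bond order that C2-O3 has made, all at the transition state.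

Now look at the bond at O3 in terms of length alone. In the calculation, C2-O3 at the transition state of the acetoxymethyl member, 2.02 Å, is shorter than that bond at the transition state of the difluoromethyl member, 2.08 Å.

Where does each reaction end, once the ring is closed? For the two products, the reaction energy in electronic energy between the separate, relaxed molecules of the two sides at ωB97M-V/def2-TZVP//B3LYP-D3(BJ)/def2-SVP in the gas phase for the acetoxymethyl member, -30.0 kcal/mol, is higher than that for the difluoromethyl member, -34.6 kcal/mol.

Finally, take the barriers at the geometry's own level: the barrier in electronic energy above the separated molecules at B3LYP-D3(BJ)/def2-SVP in the gas phase for the difluoromethyl member, 14.8 kcal/mol, is lower than that for the acetoxymethyl member, 18.9 kcal/mol.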